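Which bonds change in the step `C[C:2](=[O:1])/[CH:4]=[C:8](/Br)[CH3:9]>>C/[C:2]([OH:1])=[CH:4]/[C:8](Br)=[CH2:9]`, and how high is its barrier? In the reactant, the carbonyl carbon C2 bears O1 and a methyl group, C4 next to it carries one hydrogen, and C8 bears a bromine atom and the methyl carbon C9, of whose three hydrogens H9 is one. As drawn, from left to right, this step is a [1,5] sigmatropic shift of hydrogen from a methyl group, cis to the carbonyl group, to the oxygen of an enone or enal, giving a dienol. The molecule on the left is an enone whose chain O1, C2, C4, C8, C9 joins the carbonyl oxygen to the carbon that bears H9. The C9-H9 bond breaks and the O1-H9 bond forms. C2-O1 drops to a single bond and C4-C2 rises to a double bond. C8-C4 drops to a single bond and C9-C8 rises to a double bond. In the product, O1 bears the former H9 as a hydroxyl group on C2, and C9 is a methylene end attached to the bromine-bearing C8. Both barriers start from the reactant at its lowest located minimum; B3LYP-D3(BJ)/def2-SVP is the level of geometries, harmonic frequencies and energies alike; the gas is ideal, 1 atm, 298.15 K; in this class one molecule passes through the saddle point. Zero-point energy, thermal enthalpy and entropy all change on the way up; the first two changes, and minus the temperature times the third, make the electronic barrier a free energy of activation. This step shows 27.0 kcal/mol as electronic barrier and 25.1 kcal/mol in free energy, hence a correction of -1.9 kcal/mol. In the 225 steps counted for this class the median correction is -1.6 kcal/mol, four in five from -2.0 kcal/mol to -1.2 kcal/mol; this step's correction lies inside that range. To estimate a further step of this class, take 1.6 kcal/mol off its electronic barrier and expect to be within 0.4 kcal/mol, as for at least four in five counted steps. For this step the median correction gives 25.4 kcal/mol, the computed barrier 25.1 kcal/mol: a gap of 0.3 kcal/mol, inside the margin.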